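Any synthetic chemist starts with the groups on the reacting atoms, and they can be read straight off the drawing: `CC(=O)O/[CH:1]=[CH:7]/[CH:9]=[CH2:3].c1ccc([CH:5]=[S:6])cc1>>CC(=O)O[C@@H:1]1[CH:7]=[CH:9][CH2:3][C@@H:5](c2ccccc2)[S:6]1`. As drawn, from left to right, this step is a hetero-Diels-Alder reaction of a diene with a thiocarbonyl compound.

The diene is a four-carbon chain with an acetoxy group at one end. C1 carries one hydrogen and the single-bonded oxygen of that acetate ester. C3, at the far end, is a methylene end with two hydrogens. C7 and C9 are the inner carbons, and each carries one hydrogen and no other group. The partner is thiobenzaldehyde. Its carbon, C5, carries one hydrogen and a phenyl group directly, and it is double-bonded to S6, which has no other substituent.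

The right side holds one molecule, a dihydrothiopyran, and every atom of both reactants stands in it. Its ring has six members, running S6, C1, C7, C9, C3, C5 and back to S6. C3-C5 forms as a new bond between the methylene end and the thiocarbonyl carbon. C1-S6 forms as a new bond between the acetoxy-bearing end and sulfur. C5-S6 drops to a single bond, as do C7-C1 and C3-C9, and C9-C7 rises to a double bond. In the product, C1 carries hydrogen, the acetoxy oxygen and sulfur on the same carbon. C5 carries hydrogen, the phenyl group and sulfur. C3 is a ring methylene lying between C9 and C5. C1 and C5 are both stereocentres, each drawn with a defined configuration.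

The geometries come from B3LYP-D3(BJ)/def2-SVP and stay the same at both levels; reaction energies are differences between the separate, relaxed molecules of the two sides; electronic energies in the gas phase are used throughout. For this step the calculation gives a reaction energy of -34.3 kcal/mol at B3LYP-D3(BJ)/def2-SVP and of -30.1 kcal/mol at B3LYP-D3(BJ)/def2-TZVP, a shift of +4.2 kcal/mol. Over 160 counted steps of this class, the shift has a median of +5.4 kcal/mol, eight of ten from +4.4 kcal/mol to +6.3 kcal/mol; among those counted, this step lies under that span. For a further step in this class, the class's rule gives that step's reaction energy at B3LYP-D3(BJ)/def2-TZVP as the one at B3LYP-D3(BJ)/def2-SVP plus 5.4 kcal/mol, with a margin of 1.0 kcal/mol (how far that span reaches from its median); what the margin covers is the shift's spread among the counted steps, not the error of either level. This step by the rule: -34.3 kcal/mol plus 5.4 kcal/mol comes to -28.9 kcal/mol; the calculation at B3LYP-D3(BJ)/def2-TZVP has -30.1 kcal/mol, a gap of 1.2 kcal/mol, outside the margin; if the 5.4 kcal/mol is left out, the gap comes to 4.2 kcal/mol. B3LYP-D3(BJ)/def2-TZVP puts this step's reaction energy too high: on the same geometries ωB97M-V/def2-TZVP gives -39.8 kcal/mol.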